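On seeing `COC(=O)[N:3]=[N+:4]=[N-:8].C/[CH:6]=[CH:7]/C1OCCO1>>COC(=O)[N:3]1[N:4]=[N:8][C@@H:6](C)[C@@H:7]1C1OCCO1`, the forecaster reasoned that the ester group on N3 would draw electron density out of the azide and make it a better electrophilic partner. The step drawn here, read from left to right, is a 1,3-dipolar cycloaddition of an azide to an alkene. Partner A is `COC(=O)[N:3]=[N+:4]=[N-:8]`, which bears N3, N4 and N8, and partner B is `C/[CH:6]=[CH:7]/C1OCCO1`, which bears C6 and C7. N3 carries the ester group, C6 carries the methyl group and C7 carries the dioxolane ring. Two bonds must form, N3-C7 and N8-C6, and they close a ring of five atoms: N3, N4, N8, C6 and C7. C7-C6 drops to a single bond in the drawn product, and N3-N4 drops to a single bond as well.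

How high should the barrier be? The forecaster judged that the methyl group and the acetal substituent would leave the alkene somewhat electron-rich. Azide additions to simple alkenes were expected to be slow, and the ester group should bring the barrier down only slightly. The forecaster argued that bending the azide and pyramidalizing both alkene carbons would keep the barrier up. The loss of entropy should do the same.

Where should the two forming bonds stand at the transition state? The forecaster reasoned that the terminal N8 would be the more electrophilic end of the azide. It reasoned that the acetal oxygen atoms on the substituent of C7 would withdraw inductively. It inferred that C6 would be the more nucleophilic alkene carbon, which is probably mistaken, as the methyl and acetal groups should both favour C7 in that role. The forecaster concluded that N8-C6 would be the shorter and more advanced bond, and that N3-C7 would be the longer one.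

What should the transition state look like? The forecaster pictured both distances well short of van der Waals contact and well beyond the final ring bonds. It assumed a moderately exothermic reaction. It concluded that the transition state would be central, roughly midway along the path.

The optimised saddle point comes next. It has a single imaginary frequency of 367i cm-1, and along the path the bonds change in one stage.

How long are the forming bonds there? The optimised structure has N3-C7 at 2.15 Å at the transition state. The forecast of 2.25 Å for N3-C7 came out 0.10 Å too long, which counts as a hit. The other forming bond comes out with N8-C6 at 2.14 Å. The forecast of 2.10 Å for N8-C6 came out 0.04 Å too short, which counts as a hit. N3-C7 at the transition state, 2.15 Å, and N8-C6, 2.14 Å, are about the same. The path ends with N3-C7 at 1.46 Å at the product end of the path and N8-C6 at 1.49 Å.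

Now a measure of bonding: by bond order is meant the Wiberg bond order in the IAO basis, by charge the IAO charge, at B3LYP-D3(BJ)/def2-SVP. How far have the bonds come? The forming bonds carry a bond order of 0.31 for N3-C7 at the transition state and a bond order of 0.37 for N8-C6. The bonds already present in the partners carry a bond order of 1.34 for N3-N4, a bond order of 1.51 for C7-C6 and a bond order of 2.13 for N4-N8. N3-C7 stands at 33% of its change in bond order, and N8-C6 stands at 38% of its change in bond order. On average the two forming bonds stand at 35% of their change in bond order, with a synchronicity of 0.93 at the transition state. The blind forecast that the transition state would be central does not hold: the saddle point is early.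

How much charge has crossed between the partners? Partner A has taken up 0.13 e of charge at the transition state, and partner B has given up 0.13 e of charge at the transition state. The frontier orbitals of the two partners come next, with the HOMO of partner B at -6.9 eV at B3LYP-D3(BJ)/def2-SVP and the LUMO of partner A at -1.5 eV at B3LYP-D3(BJ)/def2-SVP. The gap from the HOMO of partner B to the LUMO of partner A at B3LYP-D3(BJ)/def2-SVP, 5.4 eV, is smaller than the gap from the HOMO of partner A to the LUMO of partner B at B3LYP-D3(BJ)/def2-SVP, 8.4 eV.

What remains is the energy. Unless the sentence names something else, read every energy as enthalpy at ωB97M-V/def2-TZVP on geometries from B3LYP-D3(BJ)/def2-SVP in the gas phase and every barrier as measured from the separated molecules. Between the two ends of the step, the calculation has a reaction energy of -30.8 kcal/mol at ωB97M-V/def2-TZVP//B3LYP-D3(BJ)/def2-SVP in the gas phase, in enthalpy, between the separate, relaxed molecules of the two sides. What does it cost to distort the partners? Partner A needs 25.8 kcal/mol of electronic energy to distort partner A into its transition-state shape at B3LYP-D3(BJ)/def2-SVP in the gas phase. Partner B needs 9.9 kcal/mol of electronic energy to distort partner B into its transition-state shape at B3LYP-D3(BJ)/def2-SVP in the gas phase. The distorted pair shows an electronic interaction energy of -22.6 kcal/mol between the two distorted partners at the transition state at B3LYP-D3(BJ)/def2-SVP in the gas phase.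

How high is the barrier, then? The climb comes out as a barrier of 13.2 kcal/mol at B3LYP-D3(BJ)/def2-SVP in the gas phase, in electronic energy, above the separated molecules. One set of structures, the saddle point and the minima on both sides as optimised at B3LYP-D3(BJ)/def2-SVP, gives a barrier in enthalpy above the separated molecules in the gas phase of 13.7 kcal/mol at B3LYP-D3(BJ)/def2-SVP, 19.0 kcal/mol at B3LYP-D3(BJ)/def2-TZVP, 24.4 kcal/mol at M06-2X/def2-TZVP, 19.0 kcal/mol at PBE0-D3(BJ)/def2-TZVP and 21.6 kcal/mol at ωB97M-V/def2-TZVP. The blind forecast of 24.0 kcal/mol for the barrier in enthalpy above the separated molecules at ωB97M-V/def2-TZVP//B3LYP-D3(BJ)/def2-SVP in the gas phase came out 2.4 kcal/mol too high.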